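`CC(C)(C)[N:6]=[N+:3]=[N-:7].C[C:9](C=O)=[CH2:5]`

The ring of reacting atoms at the saddle point has five members, N6, N3, N7, C5 and C9, and the labels in the reaction as drawn place them: `CC(C)(C)[N:6]=[N+:3]=[N-:7].C[C:9](C=O)=[CH2:5]>>CC(C)(C)[N:6]1[N:3]=[N:7][CH2:5][C@@:9]1(C)C=O`. As drawn, from left to right, this step is a 1,3-dipolar cycloaddition of an azide to an alkene. On the left stands the chain of three nitrogen atoms, with the tert-butyl group on N6, the formal positive charge on N3 and the formal negative charge on N7. On the other side of the plus sign, C9 carries a methyl group and a carbonyl group, and it is joined by the double bond C9-C5 to a methylene end. Two bonds form, N6-C9 and N7-C5. C9-C5 drops to a single bond, and N6-N3 drops to a single bond. In the drawn product the three nitrogen atoms and the two carbon atoms make up a five-membered ring, and C9 still bears its methyl and carbonyl groups. The transition state is s-trans: the oxygen of the carbonyl group on C9 stands on the side of its bond to C9 away from the double bond C9-C5.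

The saddle point and the minima on both sides were optimised at B3LYP-D3(BJ)/def2-SVP, and every other level here is a single point on those geometries. How high is the barrier to this ring, what is the reaction energy, and what numbers do the other levels give for the same structures? Energies are given in electronic energy at B3LYP-D3(BJ)/def2-SVP in the gas phase and a barrier is counted from the separated molecules, unless something else is named. The calculation finds a 12.1 kcal/mol barrier above the separated molecules, in electronic energy at B3LYP-D3(BJ)/def2-SVP in the gas phase. For the reaction energy it has a -21.1 kcal/mol reaction energy between the separate, relaxed molecules of the two sides, in electronic energy at B3LYP-D3(BJ)/def2-SVP in the gas phase.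

The next level keeps the functional of the optimisation and changes the basis set. Its single points yield an 11.0 kcal/mol barrier above the separated molecules, in electronic energy at B3LYP-D3(BJ)/6-31G(d)//B3LYP-D3(BJ)/def2-SVP in the gas phase. The reaction energy there is a -22.1 kcal/mol reaction energy between the separate, relaxed molecules of the two sides, in electronic energy at B3LYP-D3(BJ)/6-31G(d)//B3LYP-D3(BJ)/def2-SVP in the gas phase. Going from B3LYP-D3(BJ)/def2-SVP to B3LYP-D3(BJ)/6-31G(d)//B3LYP-D3(BJ)/def2-SVP, in electronic energy in the gas phase, lowers the barrier, counted from the separated molecules, by 1.1 kcal/mol.

The remaining level changes both the functional and the basis set. Its single points yield a 17.9 kcal/mol barrier above the separated molecules, in electronic energy at M06-2X/6-311+G(d,p)//B3LYP-D3(BJ)/def2-SVP in the gas phase. The reaction energy there is a -25.6 kcal/mol reaction energy between the separate, relaxed molecules of the two sides, in electronic energy at M06-2X/6-311+G(d,p)//B3LYP-D3(BJ)/def2-SVP in the gas phase. Going from B3LYP-D3(BJ)/def2-SVP to M06-2X/6-311+G(d,p)//B3LYP-D3(BJ)/def2-SVP, in electronic energy in the gas phase, raises the barrier, counted from the separated molecules, by 5.8 kcal/mol.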